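The reaction on the page is `[CH2:5]=[CH2:9].C[CH:4]1C[C:6]1(C)[CH3:7]>>C[CH:4](C[C:6](C)=[CH2:7])[CH2:9][CH3:5]`. The forecaster thought of an ene reaction, but mistakenly gave the cyclopropane ring the job of an allylic carbon-hydrogen bond, when the ring in fact stands in for the ene's double bond. Partner A is `C[CH:4]1C[C:6]1(C)[CH3:7]`, which bears H7, C4, C6 and C7, and partner B is `[CH2:5]=[CH2:9]`, which bears C5 and C9.

Read the drawing slowly. In partner A, C4 and C6 sit in a three-membered ring. C6 carries two methyl groups, one of them C7 with H7 on it, and C4 carries one methyl group. The bonds H7-C5 and C4-C9 form, while C7-H7 and C6-C4 break. C6-C7 rises to a double bond and C9-C5 drops to a single bond. The six atoms involved are C7, H7, C5, C9, C4 and C6, and read in that order they close a loop. With C6-C4 lost, the three-membered ring is open. H7 ends up on C5, and C5 with C9 becomes an ethyl group on C4.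

The forecaster reasoned that the opening of the small ring would take the barrier under that of an ene reaction between two plain alkenes. It thought that the reorganising of several bonds at once would push the other way. It judged that a primary hydrogen on C7 would cost more than a secondary or tertiary one. It assumed that ethylene would give no help for want of an electron-withdrawing group. The forecaster expected the carbon groups on C6 and C4 to give some support to the partial radical character at those carbons. It also thought that the ring geometry would force an awkward alignment of the hydrogen with the breaking bond. It pictured C7-H7 stretched at the saddle point and expected H7-C5 to be still longer than that bond. The forecaster reasoned that the ring opening would release a great deal of energy. It concluded that the transition state as a whole would be central.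

Now to the calculation. The path runs in one stage. On the energy side, unless something else is named, an energy here is an electronic energy at ωB97M-V/def2-TZVP on geometries from B3LYP-D3(BJ)/def2-SVP in the gas phase, and a barrier is counted from the complex of the two partners. For the whole step the calculation has a reaction energy of -25.7 kcal/mol in electronic energy between the minima at the two ends of the path at ωB97M-V/def2-TZVP//B3LYP-D3(BJ)/def2-SVP in the gas phase. Next comes the price of getting each partner into shape for reaction. The 61.4 kcal/mol of electronic energy to distort partner A, the 12.9 kcal/mol of electronic energy to distort partner B and the electronic interaction energy of -16.5 kcal/mol between them add up to the barrier of 57.8 kcal/mol in electronic energy above the separated molecules at B3LYP-D3(BJ)/def2-SVP in the gas phase. On the orbital side, the gap from the HOMO of partner B to the LUMO of partner A at B3LYP-D3(BJ)/def2-SVP, 9.0 eV, is larger than the gap from the HOMO of partner A to the LUMO of partner B at B3LYP-D3(BJ)/def2-SVP, 7.3 eV. The step faces a barrier of 70.2 kcal/mol in electronic energy above the complex of the two partners at ωB97M-V/def2-TZVP//B3LYP-D3(BJ)/def2-SVP in the gas phase. The blind forecast of 40.0 kcal/mol for the barrier in electronic energy above the complex of the two partners at ωB97M-V/def2-TZVP//B3LYP-D3(BJ)/def2-SVP in the gas phase lies 30.2 kcal/mol under the calculated value.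

Now the hydrogen in transit. The bond it leaves appears in the optimised structures with C7-H7 at 1.10 Å at the reactant end of the path and C7-H7 at 1.30 Å at the transition state. The forecast of 1.33 Å for C7-H7 is 0.03 Å longer than the calculated value and counts as a hit. The bond it goes to appears with H7-C5 at 1.10 Å at the product end of the path and H7-C5 at 1.50 Å at the transition state. The forecast of 1.45 Å for H7-C5 is 0.05 Å shorter than the calculated value and counts as a hit.

The carbon framework comes next. The ring bond that opens has C6-C4 at 1.52 Å at the reactant end of the path and C6-C4 at 2.11 Å at the transition state. The new carbon-carbon bond has C4-C9 at 2.24 Å and C4-C9 at 1.54 Å at the product end of the path.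

For how far each bond has come, bond orders are Wiberg bond orders in the IAO basis and charges are IAO charges, at B3LYP-D3(BJ)/def2-SVP. The saddle point carries C7-H7 with a bond order of 0.55 at the transition state and H7-C5 with a bond order of 0.36. At the transition state, C7-H7 and H7-C5 are about equally far along. The carbon framework there carries C6-C4 with a bond order of 0.40 at the transition state and C4-C9 with a bond order of 0.45. The two bonds of changing order appear as C6-C7 with a bond order of 1.32 and C9-C5 with a bond order of 1.44. Charge passes between the partners as well: partner A has given up 0.13 e of charge at the transition state, and partner B has taken up 0.13 e of charge at the transition state. On average the four forming and breaking bonds stand at 46% of their change in bond order at the transition state. The blind forecast that the transition state would be central holds: the saddle point is central.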